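`C[C:5](C#N)=[N+:7]=[N-:8].C1COC([C:3]#[N:1])O1`

Study note, one change. The same in both reactions: the nitrile `[N:1]#[C:3]C1OCCO1`, with C3 triple-bonded to N1 and the ring with two oxygens on C3, and a diazo partner that carries a methyl group on C5, with C5 joined to N7 and N7 joined to N8.

The whole cyano reaction as drawn: `C[C:5](C#N)=[N+:7]=[N-:8].C1COC([C:3]#[N:1])O1>>C[C@@:5]1(C#N)[N:7]=[N:8][N:1]=[C:3]1C1OCCO1`. Two bonds form, C5-C3 and N8-N1, and C5, N7, N8, N1 and C3 close into a five-membered ring. C5-N7 drops to a single bond in the product, and C3-N1 drops from a triple to a double bond.

The one difference sits on C5: a cyano group in `CC(C#N)=[N+]=[N-]`, a methoxycarbonyl group in `COC(=O)C(C)=[N+]=[N-]`. The group is attached directly to an atom that gains a bond, and the rest of the molecule stays as it was. Open questions for later me: what does the swap do to the barrier? What happens to the new bond at the changed carbon? Does the new bond at the nitrogen end respond as well? Do the charges on the reacting atoms respond?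

Energies need a convention, and here it is: unless something else is named, barriers are counted from the separated molecules and given in electronic energy, in the gas phase, at ωB97M-V/def2-TZVP//B3LYP-D3(BJ)/def2-SVP. In the calculation, from the methoxycarbonyl member to the cyano member the barrier in electronic energy above the separated molecules at ωB97M-V/def2-TZVP//B3LYP-D3(BJ)/def2-SVP in the gas phase goes down by 1.4 kcal/mol, from 19.4 kcal/mol to 18.0 kcal/mol.

Now the two transition states, side by side. One convention again: by bond order is meant the Wiberg bond order in the IAO basis, by charge the IAO charge, at B3LYP-D3(BJ)/def2-SVP.

The changed group stands on C5. The bond to ask about next is C5-C3. Here the optimised structures give this comparison: C5-C3 at the transition state of the methoxycarbonyl member, 1.97 Å, is shorter than that bond at the transition state of the cyano member, 2.01 Å. Then N8-N1, at the nitrogen end of the forming ring, where N8-N1 at the transition state of the cyano member, 2.19 Å, is shorter than that bond at the transition state of the methoxycarbonyl member, 2.24 Å.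

Which of the two new bonds has come further within a member? C5-C3 is further along than N8-N1 at the transition state of the methoxycarbonyl member. And where on the path do these structures stand? Computed for the pair, the transition state is early in both members.

On to the charges. N1 is the nitrile nitrogen that takes up the new bond to N8, and the charge on N1 at the transition state of the methoxycarbonyl member, -0.30 e, is more negative than that at the transition state of the cyano member, -0.27 e. For the other reacting atoms, the two members are about the same in the charge on C5, the charge on N8 and the charge on C3, all at the transition state.

Where does the step end? At the product side, the reaction energy in electronic energy between the separate, relaxed molecules of the two sides at ωB97M-V/def2-TZVP//B3LYP-D3(BJ)/def2-SVP in the gas phase for the methoxycarbonyl member, -13.1 kcal/mol, and that for the cyano member, -13.3 kcal/mol, are about the same.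

Back to the barriers for a last check: the barrier in electronic energy above the separated molecules at B3LYP-D3(BJ)/def2-SVP in the gas phase for the methoxycarbonyl member, 15.1 kcal/mol, is higher than that for the cyano member, 13.9 kcal/mol.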